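`C/[N+:4]([CH2-:9])=[CH:8]\C#N.C[CH:7]=[CH2:1]>>C[N:4]1[CH2:9][CH2:1][C@H:7](C)[C@@H:8]1C#N`

`C/[N+:4]([CH2-:9])=[CH:8]\C#N.N#CC[CH:7]=[CH2:1]>>C[N:4]1[CH2:9][CH2:1][C@@H:7](CC#N)[C@H:8]1C#N`

Taken from left to right as drawn, the one reaction is a 1,3-dipolar cycloaddition of an azomethine ylide to an alkene and so is the other.

Common to both reactions is the azomethine ylide on the left-hand side: N4 carries a methyl group and a formal positive charge, C9 is a methylene end with a formal negative charge, and C8, doubly bonded to N4, bears a cyano group. The other molecule on the left-hand side of each reaction is a terminal alkene with the double bond C7-C1, in which C1 is an unsubstituted methylene end. The right-hand side of each reaction is one molecule, built on a five-membered ring of N4, C9, C1, C7 and C8. C8-C7 and C9-C1 are the new bonds of that ring. C7-C1 drops to a single bond, the double bond between N4 and C8 is gone, a single bond joins these two atoms on the right-hand side, and the formal charges on N4 and C9 have disappeared. The one group that is changed sits on C7. In the methyl member, C7 bears a methyl group; in the cyanomethyl member, it bears a cyanomethyl group, whose cyano group is separated from C7 by a methylene carbon. On the left-hand side this group sits on an alkene carbon and on the right-hand side on a ring carbon, in each case directly on an atom whose bonds change.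

Reaction energies are ranked with their signs, the more negative being the lower, and not ranked at 1.0 kcal/mol or less apart; the level B3LYP-D3(BJ)/def2-SVP and electronic energy are common to the four reaction energies; right-hand side less left-hand side, taken between the separate, relaxed molecules of the two sides: that is either member's reaction energy; structures are not part of the comparison: reactants and products are the gas-phase ones in both media.

For the reaction energy in the gas phase the calculation returns -56.8 kcal/mol for the methyl member and -58.6 kcal/mol for the cyanomethyl member; the two differ by 1.8 kcal/mol, with the cyanomethyl member the lower.

In a conductor-like polarizable continuum model of acetonitrile, -52.4 kcal/mol is computed as the reaction energy of the methyl member, -53.7 kcal/mol as that of the cyanomethyl member; the cyanomethyl member's reaction energy is the lower of the two, by 1.3 kcal/mol.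

Subtracting the methyl member's reaction energy from the cyanomethyl member's gives the energy of a formal exchange: the cyanomethyl member's reaction forwards, the methyl member's backwards.

The step from the gas phase to the conductor-like model of acetonitrile changes the reaction energy of the methyl member by +4.4 kcal/mol and that of the cyanomethyl member by +4.9 kcal/mol; that takes the difference from -1.8 kcal/mol to -1.3 kcal/mol: a change of 0.5 kcal/mol.

The count for this class covers 381 pairs built from 354 reactions: the median shift of a reaction energy is 4.3 kcal/mol in size, the median change of a difference 0.5 kcal/mol; eight in ten differences change by 1.0 kcal/mol or less; 298 pairs can be ranked in the gas phase, and in the conductor-like model of acetonitrile the ranking is unchanged in 280, reversed in none and lost, as too close, in 18; this pair is part of that count.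

For a pair of the class that was not counted, no correction is applied: the difference in the gas phase is taken over in the conductor-like model of acetonitrile, and eight times out of ten that misses by 1.0 kcal/mol or less; in 280 of the 298 ranked pairs the lower member stays the same; for a single reaction energy the median shift is 4.3 kcal/mol, two times the difference's 0.5 kcal/mol or more; agreement between the two settings is counted; the accuracy of the continuum model is a separate matter.

For this pair the rule is off by 0.5 kcal/mol, a miss within the 1.0 kcal/mol that covers eight pairs in ten; in the gas phase as in the conductor-like model of acetonitrile, the lower reaction energy belongs to the cyanomethyl member.

How often such an estimate holds was counted on some computed cases of the class; for further cases it may hold less often.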